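Start from the drawing alone: `C[C@H:7]1O[C:8](N)=[N:5][CH2:3]1>>C[C@H:7]1O[C@@:8]1(N)[N:5]=[CH2:3]`. On the left, C7 carries a methyl group and the ring oxygen, C8 carries an amino group and the same oxygen, and C3 is a methylene carbon set between C7 and N5. The ring on the left has five atoms; the ring on the right has three. There C8 holds the amino group, the ring oxygen, C7 and N5, and C3 is a methylene end on N5. Read across, C7-C3 breaks and C7-C8 forms, while C8-N5 drops to a single bond and C3-N5 rises to a double bond.

What should such a change cost? The forecaster reasoned that a five-membered ring giving way to a three-membered one should put the product far above the reactant, and that the electron density shared by the amino group, C8 and N5 would be lost as well. It expected those two costs to set the height of the barrier. With the product so far up, the transition state should sit late and resemble the product. On the sequence, the forecaster reasoned that C7-C3 must start to break to begin with. Stretching that bond should build electron density on C3 that would push into C3-N5. Only as C8 lost its double-bond character would it be able to accept C7. C7-C8 should therefore form appreciably later than C7-C3 breaks. The forecaster pictured two stages on the path: ring opening and then ring closure.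

Now to the calculation. Unless something else is named, an energy here is an electronic energy at B3LYP-D3(BJ)/def2-SVP in the gas phase, and a barrier is counted from the minimum at the reactant end of the path. The bond orders are of Wiberg's kind, in the IAO basis and the charges are IAO charges.

Where do C7-C8 and C7-C3 stand on the climb? At 25% of the stretch of the path in which the bonds change the electronic energy at B3LYP-D3(BJ)/def2-SVP in the gas phase is 57.9 kcal/mol above the minimum at the reactant end of the path, with C7-C8 at 2.24 Å (bond order 0.03), C7-C3 at 2.34 Å (0.68).

Do these two bonds change in one go, or one after the other? The blind forecast that C7-C3 would change before C7-C8 along the path holds: along the path C7-C8 lags behind C7-C3. C7-C3 is half changed at 40% of the stretch of the path in which the bonds change, and C7-C8 is half changed at 74% of that stretch. And what of the shape of the path as a whole? The blind forecast that the path would run in two stages does not hold: along the path the bonds change in one stage.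

Where, on that stretch, does the saddle point sit? The transition state lies at 66% of the stretch of the path in which the bonds change. Which of the two bonds stands further on there? C7-C3 is further along than C7-C8 at the transition state. The blind forecast that the transition state would be late holds: judged by how far the bond changes have come, the transition state is late.

How high is that saddle point? The calculation gives a 90.1 kcal/mol barrier in electronic energy above the minimum at the reactant end of the path at ωB97M-V/def2-TZVP//B3LYP-D3(BJ)/def2-SVP in the gas phase. The path itself shows an 81.8 kcal/mol barrier in electronic energy above the minimum at the reactant end of the path at B3LYP-D3(BJ)/def2-SVP in the gas phase. For the height, the blind forecast of 68.0 kcal/mol for the barrier in electronic energy above the minimum at the reactant end of the path at B3LYP-D3(BJ)/def2-SVP in the gas phase came out 13.8 kcal/mol too low.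

What remains of C7-C3 once the saddle point lies behind, and how close has C7 come to C8? At 99% of the stretch of the path in which the bonds change the electronic energy at B3LYP-D3(BJ)/def2-SVP in the gas phase is 64.8 kcal/mol above the minimum at the reactant end of the path, with C7-C8 at 1.67 Å (bond order 0.80), C7-C3 at 2.90 Å (0.01). The point at 99% of that stretch is not the path's end: its energy stands 24.5 kcal/mol above the minimum at the product end of the path. The step carries a reaction energy in electronic energy between the minima at the two ends of the path at B3LYP-D3(BJ)/def2-SVP in the gas phase that comes to 40.3 kcal/mol.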